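On the ring side of `COC(=O)[c:6]1c(=O)o[cH:4][cH:7][cH:1]1.C1CC1[CH:5]=[CH2:8]>>COC(=O)[C@@:6]12C(=O)O[C@@H:4]([CH:7]=[CH:1]1)[C@H:5](C1CC1)[CH2:8]2`, C6 carries the ester group and stands next to the lactone carbonyl, and C4 is bound to the ring oxygen. On the alkene side, C5 carries the cyclopropyl group and C8 is a methylene end. Two new bonds form, C6-C8 and C4-C5, and the ring oxygen and the lactone carbonyl end up in a bridge.

The step drawn here, read from left to right, is a Diels-Alder reaction of a 2-pyrone with an alkene.

How high should the barrier be? The forecaster reasoned that the ring would give up its stabilization and that both partners would lose planarity. It expected the ester group to help somewhat, and it thought the cyclopropyl group would cost a little.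

And how much energy should the step release? The forecaster reasoned that turning two pi bonds into two sigma bonds would be strongly favourable. It thought the lost ring conjugation and the bridged bicyclic lactone would eat into that gain.

Now for the height of the saddle point. The level is ωB97M-V/def2-TZVP//B3LYP-D3(BJ)/def2-SVP in the gas phase and the energies are given in electronic energy, unless something else is named; a barrier is counted from the separated molecules. The climb from the two partners comes out as a 19.7 kcal/mol barrier in electronic energy above the separated molecules at ωB97M-V/def2-TZVP//B3LYP-D3(BJ)/def2-SVP in the gas phase. The blind forecast of 23.0 kcal/mol for the barrier in electronic energy above the separated molecules at ωB97M-V/def2-TZVP//B3LYP-D3(BJ)/def2-SVP in the gas phase lies 3.3 kcal/mol over the calculated value.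

Does the count have to start from the separated molecules? The two partners also form a complex, and that minimum is a starting point of its own. From there the calculation has a 26.2 kcal/mol barrier in electronic energy above the complex of the two partners at ωB97M-V/def2-TZVP//B3LYP-D3(BJ)/def2-SVP in the gas phase. The distance between the two zeros can also be read at the level of the geometries.

Counted from the complex of the two partners the barrier in electronic energy at B3LYP-D3(BJ)/def2-SVP in the gas phase is 8.1 kcal/mol higher than counted from the separated molecules. Keep basis-set superposition in mind: with a double-zeta basis, partners that sit close use each other's basis functions, so the complex and the saddle point both come out a few kcal/mol too low relative to the separated molecules.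

The next question is what other levels give on the very same geometries. The barrier in electronic energy above the separated molecules in the gas phase, always with the saddle point and the minima on both sides as optimised at B3LYP-D3(BJ)/def2-SVP, comes to 15.8 kcal/mol at B3LYP-D3(BJ)/def2-SVP, 19.8 kcal/mol at M06-2X/def2-TZVP, 13.0 kcal/mol at PBE0-D3(BJ)/def2-SVP and 19.7 kcal/mol at ωB97M-V/def2-TZVP. The shifts run in both directions. In one, set against B3LYP-D3(BJ)/def2-SVP, M06-2X/def2-TZVP//B3LYP-D3(BJ)/def2-SVP raises the barrier, counted from the separated molecules, by 4.0 kcal/mol, both in electronic energy in the gas phase. In the other, set against B3LYP-D3(BJ)/def2-SVP, PBE0-D3(BJ)/def2-SVP//B3LYP-D3(BJ)/def2-SVP lowers the barrier, counted from the separated molecules, by 2.8 kcal/mol, both in electronic energy in the gas phase.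

Where does the step lead? The path shows a reaction energy of -25.3 kcal/mol in electronic energy between the minima at the two ends of the path at ωB97M-V/def2-TZVP//B3LYP-D3(BJ)/def2-SVP in the gas phase. It also has a reaction energy of -17.7 kcal/mol in electronic energy between the minima at the two ends of the path at B3LYP-D3(BJ)/def2-SVP in the gas phase. The two sides show a reaction energy of -31.8 kcal/mol in electronic energy between the separate, relaxed molecules of the two sides at ωB97M-V/def2-TZVP//B3LYP-D3(BJ)/def2-SVP in the gas phase. The blind forecast of -20.0 kcal/mol for the reaction energy in electronic energy between the separate, relaxed molecules of the two sides at ωB97M-V/def2-TZVP//B3LYP-D3(BJ)/def2-SVP in the gas phase lies 11.8 kcal/mol over the calculated value.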